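`O=[C:8]1[CH2:5][CH:7]=[CH:2][C@H:1](C2CCCC2)[O:3]1>>O=[C:8]=[O:3].C1CCC(/[CH:1]=[CH:2]/[CH:7]=[CH2:5])C1`

`N#Cc1ccc([C@@H:1]2[CH:2]=[CH:7][CH2:5][C:8](=O)[O:3]2)cc1>>N#Cc1ccc(/[CH:1]=[CH:2]/[CH:7]=[CH2:5])cc1.O=[C:8]=[O:3]`

The pair shown is made of two reactions of a single class: from left to right as drawn, a retro-hetero-Diels-Alder loss of carbon dioxide from a 3,6-dihydro-2-pyranone to a diene each time.

One group separates the two structures: the substituent on C1, a cyclopentyl ring in the cyclopentyl member and a 4-cyanophenyl ring in the 4-cyanophenyl member. The left-hand side of each reaction is a single molecule, a ring closed by C1, C2, C7, C5, C8 and O3, with a carbonyl oxygen on C8 and a double bond between C2 and C7. The right-hand side of each reaction is two molecules: carbon dioxide, which holds C8, O3 and the former carbonyl oxygen, and an open-chain diene, which holds the chain C1, C2, C7, C5. The bond changes are the same in both members. C5-C8 breaks and C1-O3 breaks. C5-C7 rises to a double bond, C2-C1 rises to a double bond and O3-C8 rises to a double bond, and C7-C2 drops to a single bond. On the left-hand side the varied group is attached directly to C1, a ring carbon bonded to O3 and one of the atoms whose bonds change. On the right-hand side it is attached to the same C1, now the terminal carbon of the diene, at the end remote from the methylene end at C5. In the 4-cyanophenyl member the cyano group stands further off on both sides, on the ring carbon para to the one joined to C1.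

Reactants and products keep the structures optimised at B3LYP-D3(BJ)/def2-SVP, at whichever level their energy is computed; lower means more negative or less positive, and a lower member is named only where the two differ by more than 1.0 kcal/mol; only the level changes; the reaction energies stay electronic and in the gas phase; a reaction energy is, for both members, the difference between the separate, relaxed molecules of the two sides, left-hand side subtracted from right-hand side.

At M06-2X/def2-TZVP the cyclopentyl member shows a reaction energy of 3.2 kcal/mol, the 4-cyanophenyl member one of -3.6 kcal/mol; the difference comes to 6.8 kcal/mol, and the lower value belongs to the 4-cyanophenyl member.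

At ωB97M-V/def2-TZVP, 3.7 kcal/mol is computed as the reaction energy of the cyclopentyl member, -2.3 kcal/mol as that of the 4-cyanophenyl member: a difference of 6.0 kcal/mol, and the 4-cyanophenyl member lies lower.

Run the 4-cyanophenyl member's reaction forwards and the cyclopentyl member's backwards, on paper: the energy of that exchange is the 4-cyanophenyl member's reaction energy less the cyclopentyl member's.

As the level changes, the cyclopentyl member's reaction energy shifts by +0.5 kcal/mol, the 4-cyanophenyl member's by +1.3 kcal/mol; that takes the difference from -6.8 kcal/mol to -6.0 kcal/mol: a change of 0.8 kcal/mol.

Within the class (387 counted pairs from 306 reactions), a reaction energy shifts by 0.3 kcal/mol in the median, a difference by 0.3 kcal/mol (sizes only); eight in ten differences change by 0.6 kcal/mol at most; 272 pairs can be ranked at M06-2X/def2-TZVP, and at ωB97M-V/def2-TZVP the ranking is unchanged in 255, reversed in none and lost, as too close, in 17; that count includes this pair.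

In the case of one more pair from this class, the difference at ωB97M-V/def2-TZVP can be put equal to the one at M06-2X/def2-TZVP, a rule that is off by 0.6 kcal/mol or less eight times out of ten; in 255 of the 272 ranked pairs the lower member stays the same; here the difference is no steadier than a single reaction energy, whose median shift is 0.3 kcal/mol against 0.3 kcal/mol; the counts compare one setting with the other and give no verdict on either level.

The rule, applied to this pair, misses by 0.8 kcal/mol, outside the 0.6 kcal/mol allowed; the ranking is the same both times: the 4-cyanophenyl member lies lower at M06-2X/def2-TZVP and at ωB97M-V/def2-TZVP.

How often such an estimate holds was counted on some computed cases of the class; for further cases it may hold less often.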